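Let us start with the chain as drawn, taking the cyclopropyl member: `C/[C:1](=[N:9]\C1CC1)[N-:6][N+:5]#[C:4]C1CC1>>C[c:1]1[n:9](C2CC2)[c:4](C2CC2)[n:5][n:6]1`. A methyl group sits on C1, a cyclopropyl group sits on N9, and C1 is double-bonded to N9. From C1 the chain runs through the negatively charged N6 to the positively charged N5, and N5 is triple-bonded to C4. C4 carries the group we vary, here a second cyclopropyl group.

Now the other member: `C/[C:1](=[N:9]\C1CC1)[N-:6][N+:5]#[C:4]c1ccccc1Cl`. On C4 it has a 2-chlorophenyl group, with the chlorine on the ring carbon next to the one attached to C4. Everything else stays as it is.

What must happen is plain from the two ends of the reaction. C4-N9 forms, and the ring closes. In the same step, C1-N9 drops to a single bond, C4-N5 drops to a double bond and N6-C1 rises to a double bond. The varied group therefore stands directly on an atom that gains a bond. The cyclopropyl group on N9 stands at the other end of that new bond in both members.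

That leaves us with some open questions. Does the change on C4 shift the barrier of the ring closure, and in which direction? How far has the new bond come at each saddle point? Does the change reach the energy of the whole step?

We need energies now, and here the level is ωB97M-V/def2-TZVP//B3LYP-D3(BJ)/def2-SVP in the gas phase, energies are told in electronic energy and a barrier is measured from the reactant at its lowest located minimum, save where something else is named. Turning to the barriers, from the cyclopropyl member to the 2-chlorophenyl member the barrier in electronic energy above the reactant at its lowest located minimum at ωB97M-V/def2-TZVP//B3LYP-D3(BJ)/def2-SVP in the gas phase goes up by 2.0 kcal/mol, from 2.8 kcal/mol to 4.8 kcal/mol.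

Next we go to the saddle points, and we take the bond at the varied carbon, the one that closes the ring. To follow it we use bond orders, and bond orders are Wiberg bond orders in the IAO basis, at B3LYP-D3(BJ)/def2-SVP. How far along is C4-N9 in each member? In the calculation, the share of its change in bond order that C4-N9 has made at the transition state of the cyclopropyl member, 11%, and that at the transition state of the 2-chlorophenyl member, 14%, are about the same. And where does each saddle point stand on the path between reactant and product? Here the transition state is early in both members.

Now the far end of the path. The closed rings are `Cc1nnc(C2CC2)n1C1CC1` for the cyclopropyl member and `Cc1nnc(-c2ccccc2Cl)n1C1CC1` for the 2-chlorophenyl member. Setting the two ends side by side, the reaction energy in electronic energy between the reactant and the product, each at its lowest located minimum at ωB97M-V/def2-TZVP//B3LYP-D3(BJ)/def2-SVP in the gas phase for the cyclopropyl member, -63.2 kcal/mol, and that for the 2-chlorophenyl member, -62.9 kcal/mol, are about the same.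

We can take one more look at the two barriers, now at the level that gave the geometries. Computed there, the barrier in electronic energy above the reactant at its lowest located minimum at B3LYP-D3(BJ)/def2-SVP in the gas phase for the cyclopropyl member, 4.5 kcal/mol, is lower than that for the 2-chlorophenyl member, 5.9 kcal/mol.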